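`COC(=O)C[N+:8](=[CH2:4])[O-:1].COC(OC)[C:6]#[CH:3]`

The ring in which the bonds change holds five atoms: O1, N8 and C4 of the nitrone `COC(=O)C[N+:8](=[CH2:4])[O-:1]`, and C3 and C6 of the alkyne `COC(OC)[C:6]#[CH:3]`. The whole reaction is drawn as `COC(=O)C[N+:8](=[CH2:4])[O-:1].COC(OC)[C:6]#[CH:3]>>COC(=O)C[N:8]1[CH2:4][C:6](C(OC)OC)=[CH:3][O:1]1`. Two bonds form, C4-C6 and O1-C3, C3-C6 drops from a triple to a double bond, and C4-N8 drops to a single bond. In each nitrone O1 carries a formal negative charge and N8 a formal positive charge; the drawn product has neither charge. C6 bears the dimethoxymethyl group, and C3 bears a hydrogen. The second reaction uses the nitrone `CC[N+:8](=[CH2:4])[O-:1]` with the same alkyne. One group differs between the two reactions: N8 carries a (methoxycarbonyl)methyl group in one member and an ethyl group in the other. N8 belongs to the ring and is bonded to both O1 and C4, the two nitrone atoms that take up the new bonds, and it forms neither new bond itself. The group therefore sits next to both bond-forming atoms. What does this change do to the barrier, and what does it do to each new bond at the transition state? For the energies, here the level is ωB97M-V/def2-TZVP//B3LYP-D3(BJ)/def2-SVP in the gas phase, energies are told in electronic energy and a barrier is measured from the separated molecules, save where something else is named. From the (methoxycarbonyl)methyl member to the ethyl member the barrier in electronic energy above the separated molecules at ωB97M-V/def2-TZVP//B3LYP-D3(BJ)/def2-SVP in the gas phase goes up by 2.8 kcal/mol, from 7.9 kcal/mol to 10.7 kcal/mol.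

The transition states come next, one forming bond at a time. O1 is directly attached to N8, and the question for that atom is how long O1-C3 is at the saddle point. O1-C3 at the transition state of the (methoxycarbonyl)methyl member, 2.14 Å, is longer than that bond at the transition state of the ethyl member, 2.09 Å. For C4-C6, the optimised structures have C4-C6 at 2.21 Å at the transition state of the (methoxycarbonyl)methyl member, beside C4-C6 at 2.18 Å at the transition state of the ethyl member. Bond orders are Wiberg bond orders in the IAO basis, at B3LYP-D3(BJ)/def2-SVP. Which of the two new bonds has come further in each member? C4-C6 and O1-C3 are about equally far along at the transition state of the (methoxycarbonyl)methyl member, and C4-C6 and O1-C3 are about equally far along at the transition state of the ethyl member. As for the position along the path, the transition state is early in both members. Between the members, the two members are about the same in the mean share of their change in bond order that the two forming bonds have made and the synchronicity, all at the transition state.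

The path ends at the ring products `COC(=O)CN1CC(C(OC)OC)=CO1` and `CCN1CC(C(OC)OC)=CO1`. For these two end points, the reaction energy in electronic energy between the separate, relaxed molecules of the two sides at ωB97M-V/def2-TZVP//B3LYP-D3(BJ)/def2-SVP in the gas phase for the (methoxycarbonyl)methyl member, -57.7 kcal/mol, is lower than that for the ethyl member, -52.2 kcal/mol. For the geometry optimisation method itself, the barrier in electronic energy above the separated molecules at B3LYP-D3(BJ)/def2-SVP in the gas phase for the ethyl member, 4.8 kcal/mol, is higher than that for the (methoxycarbonyl)methyl member, 1.7 kcal/mol.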